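Question: for the reaction `COC(=O)[C@@H:8]([CH3:7])[S@:9](C)=[O:2]>>COC(=O)[CH:8]=[CH2:7].C[S:9][OH:2]`, which bonds change in this step, and how high is its barrier?

H7-O2 forms, H7-C7 breaks and C8-S9 breaks, while C7-C8 rises to a double bond and S9-O2 drops to a single bond. That makes one new bond, two broken bonds, one bond that gains order and another that loses order, all in the same step.

The answer can be read from the reactant. C8 bears the ester group, a hydrogen, C7 and S9. C7 is a methyl carbon, and H7 is one of its three hydrogens. S9 bears a methyl group and O2, and O2 is drawn with a double bond to S9 and carries no hydrogen. No other reagent stands in the equation, so the hydrogen that O2 receives has to come from within the same molecule, and H7 is that hydrogen.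

The reacting atoms are linked in an unbroken chain as drawn: H7 on C7, C7 on C8, C8 on S9 and S9 on O2. H7 and O2 are the two ends of that chain, and they are the pair that bond. At the saddle point of this step, the ester carbonyl group is s-cis to the forming C7-C8 double bond.

One molecule gives two. The carbon fragment is `[CH2:7]=[CH:8]C(=O)OC`: the ester group stays on C8, and C7 ends as a methylene end. The sulfur fragment is `C[S:9][OH:2]`: S9 keeps its methyl group and O2, and O2 now carries the former H7. The methyl group on S9 and the ester group take no part, since no bond at them changes. C8 and S9 are both drawn as stereocentres in the reactant, and neither remains one in the products.

Each number in a solvent rests on single points at the gas-phase geometries, in electronic energy at B3LYP-D3(BJ)/def2-SVP, and is set against the gas phase; the barrier is counted from the minimum at the reactant end of the path; up to 0.5 kcal/mol counts as about the same.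

The calculation gives a barrier of 18.5 kcal/mol in the gas phase.

Acetonitrile raises the barrier by 2.4 kcal/mol in the conductor-like model and raises it by 1.7 kcal/mol in SMD.

Toluene raises the barrier by 1.3 kcal/mol in the conductor-like model and raises it by 0.7 kcal/mol in SMD.

Acetonitrile leaves the barrier 1.1 kcal/mol above where toluene leaves it, both in the conductor-like model.

The charges are IAO charges.

The named atoms as drawn are H7, O2, C7, C8 and S9, and at them H7-O2 forms, H7-C7 and C8-S9 break, C7-C8 rises to a double bond, and S9-O2 drops to a single bond.

Signs aside, the named atoms bear 0.60 e less charge at the transition state than at the reactant end of the path.

Of every 100 of the 7,221 steps computed alike whose named atoms bear over 0.10 e less charge, signs aside, at the transition state, acetonitrile in the conductor-like model lowers the barrier in 31, leaves it about the same in 37 and raises it in 32: this step is one of the 32 with the higher barrier; in SMD acetonitrile raises this step's barrier. With the geometries unchanged, a better level, ωB97M-V/def2-TZVP, gives this step a gas-phase barrier of 32.7 kcal/mol.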